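Let me take the step as drawn: `C[C:7]#[N+:1][S-:9].CO[C:5]1=[CH:3]CCC1=O>>CO[C@@:5]12C(=O)CC[C@@H:3]1[C:7](C)=[N:1][S:9]2`. The forecaster thought at once of a high-energy dipole meeting a double bond. The step drawn here, read from left to right, is a 1,3-dipolar cycloaddition of a nitrile sulfide to an alkene. Partner A is `C[C:7]#[N+:1][S-:9]`, which bears N1, C7 and S9, and partner B is `CO[C:5]1=[CH:3]CCC1=O`, which bears C3 and C5.

I read the structures before anything else. Partner B has a five-membered ring. Its double bond joins C3 and C5. C5 carries the methoxy group and is bonded to the carbonyl carbon. C3 carries one hydrogen and is bonded to a methylene carbon. In partner A, C7 carries the methyl group, and N1 stands between C7 and S9. Two bonds form, C7-C3 and S9-C5. In the product C5 is a quaternary carbon. I commit to that map and move on.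

Next comes the reasoning from these structures. The forecaster reasoned that the methoxy group would push electron density onto C3 and that the carbonyl group would pull it away. It concluded that C3 should be the more electrophilic end. The forecaster mistook C7 for the more nucleophilic end of partner A; in a nitrile sulfide that end is the sulfur. On that premise, C7 should reach C3 first, and that bond should be the more advanced one at the transition state. The large, soft sulfur would have to bond to C5, a carbon on its way to being quaternary. The forecaster expected S9-C5 to be much longer than C7-C3 at the transition state. Partner A was thought to be a short-lived, high-energy dipole with small frontier gaps. The forecaster inferred that this step should be fast and exothermic. The forecaster expected an early transition state with both forming bonds still far from their final lengths. The forecaster reasoned that the substitution at C5 and the ring fusion would add to the barrier. It argued that the polarised double bond would keep the barrier in check.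

Now I open the calculation and take one thing at a time. I start with the new carbon-carbon bond. The optimised structure has a C7-C3 distance of 2.19 Å at the transition state. The forecast of 2.20 Å for C7-C3 came out 0.01 Å too long, which counts as a hit. Now the bond to sulfur. Here the same structure has an S9-C5 distance of 3.03 Å. The forecast of 2.55 Å for S9-C5 came out 0.48 Å too short. For scale I look at the closed ring, where the calculation has a C7-C3 distance of 1.52 Å at the product end of the path and an S9-C5 distance of 1.90 Å.

Lengths done, I turn to bond orders. By bond order is meant the Wiberg bond order in the IAO basis, by charge the IAO charge, at B3LYP-D3(BJ)/def2-SVP. The calculation finds a C7-C3 bond order of 0.30 at the transition state and an S9-C5 bond order of 0.12. The two bonds already present in the partners stand at a C7-N1 bond order of 2.19 and a C3-C5 bond order of 1.45. How far has each new bond come? C7-C3 has made 30% of its change in bond order, and S9-C5 has made 14% of its change in bond order. The two forming bonds have made 22% of their change in bond order on average. The blind forecast that the transition state would be early holds: the saddle point is early. C7-C3 is further along than S9-C5 at the transition state. The path has a single stage.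

Charge next. How much has crossed between the partners? The computed structure carries a net charge of -0.01 e on partner A at the transition state and a net charge of 0.01 e on partner B at the transition state. On sulfur I set two values side by side: S9 with a charge of -0.15 e at the reactant end of the path and S9 with a charge of -0.05 e at the transition state.

Now energy. Unless something else is named, an energy here is an electronic energy at ωB97M-V/def2-TZVP on geometries from B3LYP-D3(BJ)/def2-SVP in the gas phase, and a barrier is counted from the separated molecules. What does it cost to bend each partner into this shape? The electronic distortion energy of partner A at B3LYP-D3(BJ)/def2-SVP in the gas phase, 12.3 kcal/mol, is larger than that of partner B, 5.6 kcal/mol. Against that stands an electronic interaction energy of -17.6 kcal/mol between the two distorted partners at the transition state at B3LYP-D3(BJ)/def2-SVP in the gas phase. Orbitals next. The gap from the HOMO of partner B to the LUMO of partner A at B3LYP-D3(BJ)/def2-SVP, 6.1 eV, is larger than the gap from the HOMO of partner A to the LUMO of partner B at B3LYP-D3(BJ)/def2-SVP, 4.4 eV. For the whole step the calculation arrives at a reaction energy in electronic energy between the separate, relaxed molecules of the two sides at ωB97M-V/def2-TZVP//B3LYP-D3(BJ)/def2-SVP in the gas phase that comes to -44.6 kcal/mol. One question remains: how high is the climb? The barrier in electronic energy above the separated molecules in the gas phase, always with the saddle point and the minima on both sides as optimised at B3LYP-D3(BJ)/def2-SVP, comes to 4.9 kcal/mol at B3LYP-D3(BJ)/def2-TZVP, 7.7 kcal/mol at M06-2X/6-311+G(d,p) and 8.3 kcal/mol at ωB97M-V/def2-TZVP. The blind forecast of 11.0 kcal/mol for the barrier in electronic energy above the separated molecules at ωB97M-V/def2-TZVP//B3LYP-D3(BJ)/def2-SVP in the gas phase came out 2.7 kcal/mol too high.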